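`CO[C@@H:2]1[CH:7]=[CH:8][C@H:1]1[Si](C)(C)C`

The bond that has to break is C2-C1, in the reaction as drawn: `CO[C@@H:2]1[CH:7]=[CH:8][C@H:1]1[Si](C)(C)C>>CO/[CH:2]=[CH:7]/[CH:8]=[CH:1]/[Si](C)(C)C`. No pair of atoms that stands apart in the reactant gets joined in the product, so the rest of the work lies in bonds that are already there. C2-C7 rises to a double bond. C8-C1 rises to a double bond. C7-C8 drops to a single bond.

Read plainly, the reactant is a ring of four carbon atoms with one double bond in it. Going round the ring, the atoms run C2, C7, C8, C1 and back to C2. C2 carries the methoxy group through its oxygen, and C1 carries the trimethylsilyl group through silicon. C7 and C8 are the two carbons of the ring double bond, and each carries one hydrogen, in the reactant as in the product. In the product the same four carbons form an open chain from C2 through C7 and C8 to C1, with the methoxy group still on C2 and the trimethylsilyl group still on C1. Each of the two groups thus sits on a terminal carbon of a diene.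

As drawn, from left to right, this step is an electrocyclic ring opening of a cyclobutene.

For anyone who plans to use this step, the open matters are where along the path the ring gives way, how much energy that takes, and where the energy stands once the ring is open. Unless the sentence names something else, read every energy as electronic energy at B3LYP-D3(BJ)/def2-SVP in the gas phase and every barrier as measured from the minimum at the reactant end of the path. The bond orders are of Wiberg's kind, in the IAO basis and the charges are IAO charges.

The bond to watch on the climb is C2-C1. The point at 25% of the stretch of the path in which the bonds change has an electronic energy at B3LYP-D3(BJ)/def2-SVP in the gas phase of 18.8 kcal/mol above the minimum at the reactant end of the path, with 1.93 Å for C2-C1 (bond order 0.76).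

Where does the transition state lie? The transition state is reached at 42% of the stretch of the path in which the bonds change. How high is the barrier there? The calculation gives a 22.6 kcal/mol barrier at B3LYP-D3(BJ)/def2-SVP in the gas phase, in electronic energy, above the minimum at the reactant end of the path. Beside it stands a 26.2 kcal/mol barrier at ωB97M-V/def2-TZVP//B3LYP-D3(BJ)/def2-SVP in the gas phase, in electronic energy, above the minimum at the reactant end of the path. How far has the breaking bond C2-C1 come at that point? Early or late is judged here by the bond order: the breaking bond has come 46% of its way at the transition state (early under 40%, late over 60%), which makes it central; the place on the way, in per cent of the stretch, is a second measure. And where does C2-C1 reach the middle of its change? C2-C1 reaches half of its change at 44% of the stretch of the path in which the bonds change. The path runs in one stage.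

Look once more at C2-C1. The point at 100% of the stretch of the path in which the bonds change has an electronic energy at B3LYP-D3(BJ)/def2-SVP in the gas phase of 8.3 kcal/mol above the minimum at the reactant end of the path, with 2.57 Å for C2-C1 (bond order 0.13). The point at 100% of that stretch is not the path's end: its energy stands 25.2 kcal/mol above the minimum at the product end of the path. The step has a -16.9 kcal/mol reaction energy at B3LYP-D3(BJ)/def2-SVP in the gas phase, in electronic energy, between the minima at the two ends of the path.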